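`COC(OC)[C:7]1=[C:3](OC)[CH2:9][N:8]=[N:4][CH2:5]1`

The bonds to keep your eye on are C5-N4, C9-N8, C5-C7, C3-C9, N8-N4 and C7-C3, and here they stand in the reaction as drawn: `COC(OC)[C:7]1=[C:3](OC)[CH2:9][N:8]=[N:4][CH2:5]1>>COC(OC)[C:7]([C:3](OC)=[CH2:9])=[CH2:5].[N:4]#[N:8]`. The step drawn here, read from left to right, is a retro-Diels-Alder loss of dinitrogen from a 3,6-dihydropyridazine to a diene. What is the starting molecule? It is a six-membered ring of four carbons and two nitrogens, and you can walk round it from C7: C7 to C3, C3 to C9, C9 to N8, N8 to N4, N4 to C5, and C5 back to C7. Two of those ring bonds are double, C7-C3 and N8-N4, and the other four are single. What sits on the reacting atoms? C7 carries a dimethoxymethyl group, a carbon with two methoxy groups and one hydrogen. C3 carries a methoxy group. C5 and C9 are methylene carbons, each with two hydrogens, and each is bonded to one nitrogen of the ring. N4 and N8 carry nothing beyond their ring bonds. Which bonds break? Two of them, C5-N4 and C9-N8, and the ring opens at both. What happens to the others? C5-C7 rises to a double bond, C3-C9 rises to a double bond, and C7-C3 drops to a single bond. N8-N4 is a double bond in the ring and the triple bond of dinitrogen in the product `N#N`. The other product is the open-chain diene `[CH2:9]=[C:3](OC)[C:7](=[CH2:5])C(OC)OC`, with its new double bonds ending at the methylene carbons C5 and C9, the dimethoxymethyl group on C7 and the methoxy group on C3. Electronic energies in the gas phase, barriers from the reactant at its lowest located minimum; both levels on geometries from B3LYP-D3(BJ)/def2-SVP. Between B3LYP/def2-SVP and B3LYP-D3(BJ)/def2-SVP this step's barrier moves by -1.2 kcal/mol: from 11.1 kcal/mol to 9.9 kcal/mol. Eight of ten of the 326 steps of its class computed alike show a move between -0.8 kcal/mol and +0.4 kcal/mol, with a median of -0.2 kcal/mol: this step lies under the lower end of that span. Between B3LYP/def2-SVP and B3LYP-D3(BJ)/def2-SVP the class's median move is small, -0.2 kcal/mol: on a next step of this class computed alike it is the allowance that counts: 0.6 kcal/mol around the barrier at B3LYP/def2-SVP with the median added, as in eight of ten or more of these steps. On this step itself 11.1 kcal/mol with the median added gives 10.9 kcal/mol, 1.0 kcal/mol from the 9.9 kcal/mol at B3LYP-D3(BJ)/def2-SVP: outside that allowance.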